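I start with what is drawn. `C[C:5](=[O:10])[O:7][CH2:4][CH2:13][O:2][CH:1]=[O:11]` is a two-carbon bridge with an ester on each end. C4 carries the acetate group through its oxygen. C13 carries the formate group through its oxygen. Each ester also has a carbonyl oxygen, and each bridge carbon has hydrogens. So either carbonyl oxygen can take a hydrogen from the far bridge carbon. That gives me a fork.

I write down path 1: `CC(=O)O[CH2:4][CH2:13][O:2][CH:1]=[O:11]>>CC(=O)O[CH:4]=[CH2:13].[O:2]=[CH:1][OH:11]`. The formate group departs here. Its carbonyl oxygen O11 takes H4 from C4. H4-O11 forms, while H4-C4 and C13-O2 break. C4-C13 rises to a double bond. O2-C1 rises to a double bond and C1-O11 drops to a single bond. The products are `C=COC(C)=O` and `O=CO`.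

I write down path 2: `C[C:5](=[O:10])[O:7][CH2:4][CH2:13]OC=O>>C[C:5]([OH:10])=[O:7].O=CO[CH:13]=[CH2:4]`. The acetate group departs here. Its carbonyl oxygen O10 takes H13 from C13. H13-O10 forms, while H13-C13 and C4-O7 break. C13-C4 rises to a double bond. O7-C5 rises to a double bond and C5-O10 drops to a single bond. The products are `CC(=O)O` and `C=COC=O`. On both paths the reacting atoms form a ring of six atoms at the transition state.

Which path should have the lower barrier? The forecaster reasoned that the alkyl carbon-oxygen bond would be partly broken at the transition state, with charge separated. The forecaster reasoned that a departing group able to bear negative charge better would give a lower barrier. The forecaster argued that formate would bear that charge better than acetate because it lacks the methyl group. The forecaster judged that the lower basicity of the formate carbonyl oxygen would be the smaller effect. The forecaster expected that path 1 would have the lower barrier. The forecaster guessed a size for the gap between the two barriers.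

Now the energies. Unless something else is named, an energy here is an electronic energy at ωB97M-V/def2-TZVP on geometries from B3LYP-D3(BJ)/def2-SVP in the gas phase, and a barrier is counted from the reactant at its lowest located minimum. The blind forecast that path 1 would have the lower barrier does not hold: the barrier in electronic energy above the reactant at its lowest located minimum at ωB97M-V/def2-TZVP//B3LYP-D3(BJ)/def2-SVP in the gas phase on path 1, 56.5 kcal/mol, is higher than that on path 2, 55.3 kcal/mol. On the size of the gap, the blind forecast of 3.0 kcal/mol for the gap by which path 1 would lie below the other, both barriers taken in electronic energy above the reactant at its lowest located minimum at ωB97M-V/def2-TZVP//B3LYP-D3(BJ)/def2-SVP in the gas phase, came out 4.2 kcal/mol too large.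

I go to the transition states next. By bond order is meant the Wiberg bond order in the IAO basis, by charge the IAO charge, at B3LYP-D3(BJ)/def2-SVP. I take path 1. H4-O11 stands at 48% of its change in bond order at the transition state of path 1. On the breaking side, H4-C4 stands at 54% of its change in bond order, and C13-O2 stands at 59% of its change in bond order. I note the relation of those two bonds: at the transition state of path 1, C13-O2 and H4-C4 are about equally far along. The two oxygens of the formate group show a charge of -0.44 e on O2 at the transition state of path 1 and a charge of -0.45 e on O11, with a charge of 0.28 e on H4 on the moving hydrogen. The bridge carbons show a charge of -0.14 e on C4 and a charge of -0.07 e on C13.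

I turn to path 2. H13-O10 stands at 51% of its change in bond order at the transition state of path 2. On the breaking side, H13-C13 stands at 56% of its change in bond order, and C4-O7 stands at 55% of its change in bond order. H13-C13 and C4-O7 are about equally far along at the transition state of path 2. Also, C4-O7 and H13-O10 are about equally far along at the transition state of path 2. The two oxygens of the acetate group show a charge of -0.44 e on O7 at the transition state of path 2 and a charge of -0.46 e on O10, with a charge of 0.28 e on H13 on the moving hydrogen. The bridge carbons show a charge of -0.16 e on C13 and a charge of -0.07 e on C4.

Where do the two saddle points sit on their paths? The transition state is central in both paths.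

I set the barriers side by side. The barrier in electronic energy above the reactant at its lowest located minimum at ωB97M-V/def2-TZVP//B3LYP-D3(BJ)/def2-SVP in the gas phase of path 2 lies 1.2 kcal/mol below that of path 1. Path 2 is favoured over path 1, of the paths computed.

What about the two sides as separate molecules? The reaction energy in electronic energy between the separate, relaxed molecules of the two sides at ωB97M-V/def2-TZVP//B3LYP-D3(BJ)/def2-SVP in the gas phase on path 1, 16.9 kcal/mol, and that on path 2, 17.1 kcal/mol, are about the same.

For a second look at both barriers, the barrier in electronic energy above the reactant at its lowest located minimum at B3LYP-D3(BJ)/def2-SVP in the gas phase on path 2, 51.6 kcal/mol, is lower than that on path 1, 52.8 kcal/mol.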